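How high is the barrier of the step `CC[S-:4].C#CC[N+:1](C)(C)[CH3:6]>>CC[S:4][CH3:6].C#CC[N:1](C)C`, how long are its two changing bonds at the transition state, and where on the path does that transition state lie?

Seeing these structures, the forecaster thought that the anionic sulfur S4 would be a soft, polarizable nucleophile well matched to the soft saturated carbon C6. In the structures as drawn, S4 sits at the end of an ethyl group and bears the formal negative charge. N1 bears the formal positive charge and four carbon groups: the methyl carbon C6, two further methyl groups, and a methylene that leads to a carbon-carbon triple bond. S4-C6 forms and C6-N1 breaks, which leaves two neutral molecules on the right. As drawn, from left to right, this step is a bimolecular nucleophilic substitution at an onium salt by an anion. Partner A is `CC[S-:4]`, which bears S4, and partner B is `C#CC[N+:1](C)(C)[CH3:6]`, which bears N1 and C6.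

The forecaster reasoned that partner A should attack readily at a carbon expected to offer no hindrance. It reasoned that an anion and a cation going over into two neutral molecules should release much electronic energy. It argued that this loss of charge should also ease the barrier compared with a displacement between neutral molecules. The forecaster concluded that the softness match and the energy released should both work to ease the barrier. The forecaster judged that the transition state should be early. C6-N1 would be stretched only moderately at that point, and S4-C6 would still be long.

For the energies of this step, unless the sentence names something else, read every energy as electronic energy at ωB97M-V/def2-TZVP on geometries from B3LYP-D3(BJ)/ma-def2-SVP (with p functions on hydrogen) in a conductor-like polarizable continuum model of acetonitrile and every barrier as measured from the separated molecules; the geometries were optimised in that medium too. At the two ends of the path the calculation places a reaction energy of -18.4 kcal/mol in electronic energy between the separate, relaxed molecules of the two sides at ωB97M-V/def2-TZVP//B3LYP-D3(BJ)/ma-def2-SVP (with p functions on hydrogen) in a conductor-like polarizable continuum model of acetonitrile. The barrier is the next question. Keeping the structures of the saddle point and of the minima on both sides as B3LYP-D3(BJ)/ma-def2-SVP (with p functions on hydrogen) gave them, the barrier in electronic energy above the separated molecules in a conductor-like polarizable continuum model of acetonitrile is 16.2 kcal/mol at B3LYP-D3(BJ)/ma-def2-SVP (with p functions on hydrogen), 19.6 kcal/mol at M06-2X/def2-TZVP, 15.4 kcal/mol at PBE0-D3(BJ)/def2-TZVP, 19.8 kcal/mol at ωB97X-D/def2-TZVP and 18.8 kcal/mol at ωB97M-V/def2-TZVP. The blind forecast of 10.0 kcal/mol for the barrier in electronic energy above the separated molecules at ωB97M-V/def2-TZVP//B3LYP-D3(BJ)/ma-def2-SVP (with p functions on hydrogen) in a conductor-like polarizable continuum model of acetonitrile proved 8.8 kcal/mol too low.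

What each partner spends in reaching the saddle point is the next matter. At that structure, the electronic distortion energy of partner B at B3LYP-D3(BJ)/ma-def2-SVP (with p functions on hydrogen) in a conductor-like polarizable continuum model of acetonitrile, 31.9 kcal/mol, is larger than that of partner A, 0.1 kcal/mol. Against this stands an electronic interaction energy of -15.7 kcal/mol between the two distorted partners at the transition state at B3LYP-D3(BJ)/ma-def2-SVP (with p functions on hydrogen) in a conductor-like polarizable continuum model of acetonitrile. Across the two partners, the gap from the HOMO of partner B to the LUMO of partner A at B3LYP-D3(BJ)/ma-def2-SVP (with p functions on hydrogen), 8.9 eV, is larger than the gap from the HOMO of partner A to the LUMO of partner B at B3LYP-D3(BJ)/ma-def2-SVP (with p functions on hydrogen), 4.4 eV.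

The lengths of the two changing bonds come next. The breaking bond opens the path with C6-N1 at 1.50 Å at the reactant end of the path. The optimised saddle point then has C6-N1 at 1.99 Å at the transition state. The forecast of 2.10 Å for C6-N1 proved 0.11 Å too long, which counts as a hit. The new bond ends up with S4-C6 at 1.82 Å at the product end of the path. The saddle point has S4-C6 at 2.46 Å at the transition state. The forecast of 2.50 Å for S4-C6 proved 0.04 Å too long, which counts as a hit.

The last question is how far charge and bonding have moved at the saddle point. From here on, charges are IAO charges and bond orders are Wiberg bond orders in the IAO basis, at B3LYP-D3(BJ)/ma-def2-SVP (with p functions on hydrogen). At the sulfur the path runs from a charge of -0.84 e on S4 at the reactant end of the path to a charge of -0.56 e on S4 at the transition state. Across the partners, partner A has given up 0.39 e of charge at the transition state, and partner B has taken up 0.39 e of charge at the transition state. The saddle point carries an S4-C6 bond order of 0.47 at the transition state and a C6-N1 bond order of 0.44. Measured along the whole step, S4-C6 has covered 45% of the way to its product bond order, and C6-N1 has covered 53% of the way to its product bond order. The two forming and breaking bonds have made 49% of their change in bond order on average. As to the position of the saddle point on the path, the blind forecast that the transition state would be early does not hold: the saddle point is central.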